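Start with what is drawn: `C[Se@:8](=[O:5])[CH2:4][CH:3](CC#N)CC#N>>C[Se:8][OH:5].N#CC[C:3](CC#N)=[CH2:4]`. Se8 carries a methyl group, the oxygen O5 and the methylene carbon C4. Next to C4 stands C3, which bears H3 and two cyanomethyl groups. What must change can be read from the two sides: H3-O5 forms, H3-C3 breaks and C4-Se8 breaks. C3-C4 rises to a double bond, and Se8-O5 drops to a single bond. Left on selenium are the methyl group and O5, which now bears the former H3. As drawn, from left to right, this step is a selenoxide syn elimination.

A sceptic's first question is where the structures come from. The saddle point and the minima on both sides were optimised at B3LYP-D3(BJ)/def2-SVP. At the saddle point the reacting atoms C3, C4, Se8, O5 and H3 form a ring of five atoms. Every other level below is a single point on those geometries. The level is B3LYP-D3(BJ)/def2-SVP in the gas phase, the energies are given in electronic energy and a barrier is counted from the reactant at its lowest located minimum, unless something else is named. How high is the saddle point on this footing? The calculation finds a barrier that comes to 18.1 kcal/mol in electronic energy above the reactant at its lowest located minimum at B3LYP-D3(BJ)/def2-SVP in the gas phase.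

One number at one level settles little for a sceptic, and so the questions pile up. What do the other levels give on those geometries? How large is each difference, and which way does it go? What remains once the dispersion term is taken away? That single point returns a barrier that comes to 17.7 kcal/mol in electronic energy above the reactant at its lowest located minimum at B3LYP/def2-SVP//B3LYP-D3(BJ)/def2-SVP in the gas phase. What if functional and basis set both change? The next single point comes out with a barrier that comes to 25.6 kcal/mol in electronic energy above the reactant at its lowest located minimum at M06-2X/def2-TZVP//B3LYP-D3(BJ)/def2-SVP in the gas phase. The third keeps that basis set, takes another functional and has a barrier that comes to 22.6 kcal/mol in electronic energy above the reactant at its lowest located minimum at PBE0-D3(BJ)/def2-TZVP//B3LYP-D3(BJ)/def2-SVP in the gas phase.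

Now the two sides of the step, taken as separate molecules: does the step cost energy or release it, and does each level give the same sign? The level of the geometries comes with a reaction energy that comes to 5.3 kcal/mol in electronic energy between the separate, relaxed molecules of the two sides at B3LYP-D3(BJ)/def2-SVP in the gas phase. Next in line stands a reaction energy that comes to -2.8 kcal/mol in electronic energy between the separate, relaxed molecules of the two sides at B3LYP/def2-SVP//B3LYP-D3(BJ)/def2-SVP in the gas phase. Then comes a reaction energy that comes to 4.0 kcal/mol in electronic energy between the separate, relaxed molecules of the two sides at M06-2X/def2-TZVP//B3LYP-D3(BJ)/def2-SVP in the gas phase. The last entry is a reaction energy that comes to 9.8 kcal/mol in electronic energy between the separate, relaxed molecules of the two sides at PBE0-D3(BJ)/def2-TZVP//B3LYP-D3(BJ)/def2-SVP in the gas phase.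

What remains to be asked is the size of each difference in the barrier, measured against the level of the geometries. What does the dispersion term itself contribute? At B3LYP-D3(BJ)/def2-SVP, in electronic energy, the D3(BJ) dispersion term moves the barrier, counted from the reactant at its lowest located minimum, by 0.4 kcal/mol: the two values count as about the same. And the change of both functional and basis set? Here going from B3LYP-D3(BJ)/def2-SVP to M06-2X/def2-TZVP//B3LYP-D3(BJ)/def2-SVP, in electronic energy in the gas phase, raises the barrier, counted from the reactant at its lowest located minimum, by 7.5 kcal/mol. What separates the last pair? Going from B3LYP-D3(BJ)/def2-SVP to PBE0-D3(BJ)/def2-TZVP//B3LYP-D3(BJ)/def2-SVP, in electronic energy in the gas phase, raises the barrier, counted from the reactant at its lowest located minimum, by 4.5 kcal/mol.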